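Start with the drawing: `Br[C:8]#[N+:3][O-:6].CSC1=CC(=O)[CH:5]=[CH:9]C1=O>>CSC1=CC(=O)[C@@H:5]2[C:8](Br)=[N:3][O:6][C@@H:9]2C1=O`. Bromine sits on C8. C8 is triply bonded to N3, and N3 carries O6, with a formal positive charge on N3 and a formal negative charge on O6. On the other partner, C5 and C9 are the two doubly bonded ring carbons, each bearing one hydrogen, in a six-membered ring. Each has a carbonyl carbon next to it. The carbonyl next to C9 is bonded to the ring carbon that carries the methylthio group. The carbonyl next to C5 is bonded to the remaining ring carbon with a hydrogen.

What must change? In the product C8 is bonded to C5, and O6 is bonded to C9. So two bonds form, C8-C5 and O6-C9. C5-C9 drops to a single bond, and C8-N3 drops from a triple to a double bond. Bromine stays on C8. As drawn, from left to right, this step is a 1,3-dipolar cycloaddition of a nitrile oxide to an alkene.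

I commit to that and turn to the calculation. The structures of the saddle point and of the minima on both sides were optimised at B3LYP-D3(BJ)/def2-SVP. At the saddle point the reacting atoms form a ring of five atoms. Every other level here is a single point on those structures. Two questions are open. How high is the barrier at the geometry's own level? How far does that number differ at the other levels?

Energies are given in electronic energy at B3LYP-D3(BJ)/def2-SVP in the gas phase and a barrier is counted from the separated molecules, unless something else is named. The calculation gives a 2.3 kcal/mol barrier above the separated molecules, in electronic energy at B3LYP-D3(BJ)/def2-SVP in the gas phase. Across the whole step I write down a -40.2 kcal/mol reaction energy between the separate, relaxed molecules of the two sides, in electronic energy at B3LYP-D3(BJ)/def2-SVP in the gas phase.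

Next I swap the basis set alone. That single point gives a 4.7 kcal/mol barrier above the separated molecules, in electronic energy at B3LYP-D3(BJ)/def2-TZVP//B3LYP-D3(BJ)/def2-SVP in the gas phase. For the whole step I note a -37.1 kcal/mol reaction energy between the separate, relaxed molecules of the two sides, in electronic energy at B3LYP-D3(BJ)/def2-TZVP//B3LYP-D3(BJ)/def2-SVP in the gas phase. Set against B3LYP-D3(BJ)/def2-SVP, B3LYP-D3(BJ)/def2-TZVP//B3LYP-D3(BJ)/def2-SVP raises the barrier, counted from the separated molecules, by 2.4 kcal/mol; both barriers are in electronic energy in the gas phase.

Now the last level, a second functional on that same basis set. Its single point yields a 10.0 kcal/mol barrier above the separated molecules, in electronic energy at ωB97X-D/def2-TZVP//B3LYP-D3(BJ)/def2-SVP in the gas phase. For the whole step I record a -42.6 kcal/mol reaction energy between the separate, relaxed molecules of the two sides, in electronic energy at ωB97X-D/def2-TZVP//B3LYP-D3(BJ)/def2-SVP in the gas phase. Set against B3LYP-D3(BJ)/def2-SVP, ωB97X-D/def2-TZVP//B3LYP-D3(BJ)/def2-SVP raises the barrier, counted from the separated molecules, by 7.7 kcal/mol; both barriers are in electronic energy in the gas phase.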